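`O=[N+]([O-])c1ccc([N:3]=[N+:8]=[N-:9])cc1.O=C1OC[CH:7]=[CH:5]1`

Five atoms, N3, N8, N9, C5 and C7, make up the ring in which the bonds change at the saddle point of the reaction `O=[N+]([O-])c1ccc([N:3]=[N+:8]=[N-:9])cc1.O=C1OC[CH:7]=[CH:5]1>>O=C1OC[C@H:7]2[N:3](c3ccc([N+](=O)[O-])cc3)[N:8]=[N:9][C@@H:5]12`. The step drawn here, read from left to right, is a 1,3-dipolar cycloaddition of an azide to an alkene. On the left of the arrow, the chain N3, N8, N9 is attached through N3 to a benzene ring, and a nitro group stands opposite N3 on that benzene ring. The other molecule is a five-membered ring ester whose double bond joins C5, next to the carbonyl carbon, to C7, next to the ring methylene group. Reading across the arrow, two bonds form: N3-C7 and N9-C5. N3-N8 drops to a single bond, and C7-C5 drops to a single bond. The product holds a new five-membered ring of N3, N8, N9, C5 and C7, which shares C5 and C7 with the ring ester, while N3 still carries the benzene ring.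

The saddle point and the minima on both sides were optimised at B3LYP-D3(BJ)/def2-SVP, and every other level named below is a single point on those structures. How high does the step stand at each of these levels, what energy separates the two sides of the arrow, and how far does each barrier lie from the barrier at the level of the geometry? Here the level is B3LYP-D3(BJ)/def2-SVP in the gas phase, energies are told in electronic energy and a barrier is measured from the separated molecules, save where something else is named. For this step the calculation arrives at a barrier that comes to 14.3 kcal/mol in electronic energy above the separated molecules at B3LYP-D3(BJ)/def2-SVP in the gas phase. A single point on the same structures yields a barrier that comes to 20.5 kcal/mol in electronic energy above the separated molecules at B3LYP/6-31G(d)//B3LYP-D3(BJ)/def2-SVP in the gas phase. Another single point delivers a barrier that comes to 12.7 kcal/mol in electronic energy above the separated molecules at B3LYP-D3(BJ)/6-31G(d)//B3LYP-D3(BJ)/def2-SVP in the gas phase. Then comes a barrier that comes to 17.5 kcal/mol in electronic energy above the separated molecules at M06-2X/6-31G(d)//B3LYP-D3(BJ)/def2-SVP in the gas phase. The series closes with a barrier that comes to 17.2 kcal/mol in electronic energy above the separated molecules at PBE0-D3(BJ)/def2-TZVP//B3LYP-D3(BJ)/def2-SVP in the gas phase.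

The two sides of the arrow are taken through the same levels in the same sequence. The starting value is a reaction energy of -22.5 kcal/mol in electronic energy between the separate, relaxed molecules of the two sides at B3LYP-D3(BJ)/def2-SVP in the gas phase. Next stands a reaction energy of -16.6 kcal/mol in electronic energy between the separate, relaxed molecules of the two sides at B3LYP/6-31G(d)//B3LYP-D3(BJ)/def2-SVP in the gas phase. The series continues with a reaction energy of -24.1 kcal/mol in electronic energy between the separate, relaxed molecules of the two sides at B3LYP-D3(BJ)/6-31G(d)//B3LYP-D3(BJ)/def2-SVP in the gas phase. Then comes a reaction energy of -28.7 kcal/mol in electronic energy between the separate, relaxed molecules of the two sides at M06-2X/6-31G(d)//B3LYP-D3(BJ)/def2-SVP in the gas phase. It closes with a reaction energy of -24.7 kcal/mol in electronic energy between the separate, relaxed molecules of the two sides at PBE0-D3(BJ)/def2-TZVP//B3LYP-D3(BJ)/def2-SVP in the gas phase.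

Now the distance of each barrier from the starting value, single point by single point. To begin, from B3LYP-D3(BJ)/def2-SVP to B3LYP/6-31G(d)//B3LYP-D3(BJ)/def2-SVP the barrier, counted from the separated molecules, rises by 6.2 kcal/mol; both barriers are in electronic energy in the gas phase. Next, from B3LYP-D3(BJ)/def2-SVP to B3LYP-D3(BJ)/6-31G(d)//B3LYP-D3(BJ)/def2-SVP the barrier, counted from the separated molecules, falls by 1.6 kcal/mol; both barriers are in electronic energy in the gas phase. For the third single point, from B3LYP-D3(BJ)/def2-SVP to M06-2X/6-31G(d)//B3LYP-D3(BJ)/def2-SVP the barrier, counted from the separated molecules, rises by 3.2 kcal/mol; both barriers are in electronic energy in the gas phase. Lastly, from B3LYP-D3(BJ)/def2-SVP to PBE0-D3(BJ)/def2-TZVP//B3LYP-D3(BJ)/def2-SVP the barrier, counted from the separated molecules, rises by 2.9 kcal/mol; both barriers are in electronic energy in the gas phase.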